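On seeing `[CH:4]#[N+:5][NH-:2].Brc1ccc([C:7]#[CH:8])cc1>>Brc1ccc(-[c:7]2[cH:4][n:5][nH:2][cH:8]2)cc1`, the forecaster thought that a five-membered ring would form directly. C4 carries one hydrogen and is triply bonded to N5, and N5 is bonded to N2, which carries the other hydrogen of that molecule. N5 bears the formal positive charge and N2 the formal negative charge. In the other molecule C7 bears the bromophenyl ring, and C8 is the terminal carbon of the triple bond. Two bonds form, C4-C7 and N2-C8, so a ring of five atoms closes. The step drawn here, read from left to right, is a 1,3-dipolar cycloaddition of a nitrile imine to an alkyne. Partner A is `[CH:4]#[N+:5][NH-:2]`, which bears N2, C4 and N5, and partner B is `[CH:8]#[C:7]c1ccc(Br)cc1`, which bears C7 and C8.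

The forecaster reasoned that C4 should be the more nucleophilic terminus of partner A and, probably mistakenly, that C7 should be the more electrophilic carbon of partner B (in an arylacetylene that is usually the terminal carbon, here C8). The forecaster expected a shorter C4-C7 than N2-C8 at the transition state on those grounds. The forecaster thought that partner A should be a reactive dipole for want of stabilizing substituents. The bromophenyl group was thought to lower the empty orbital of the alkyne slightly and to help the main orbital interaction. The forecaster expected the new ring to supply a strong driving force. The forecaster reasoned that a strongly exothermic step should pass an early transition state with long forming bonds. The forecaster concluded with one figure for the barrier above the separated molecules and with an early transition state.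

The optimised saddle point has a single imaginary frequency of 406i cm-1, and in it the reacting atoms form a ring of five atoms. The path runs in one stage. The carbon-carbon contact in this structure comes to a C4-C7 distance of 2.34 Å at the transition state, and the forecast of 2.22 Å for C4-C7 is 0.12 Å shorter than the calculated value and counts as a hit. Across the other end of the ring lies an N2-C8 distance of 2.36 Å. The forecast of 2.45 Å for N2-C8 is 0.09 Å longer than the calculated value and counts as a hit. The finished ring has a C4-C7 distance of 1.43 Å at the product end of the path and an N2-C8 distance of 1.36 Å.

By bond order is meant the Wiberg bond order in the IAO basis, by charge the IAO charge, at B3LYP-D3(BJ)/def2-SVP. The bond order of C4-C7 at the transition state, 0.22, and that of N2-C8, 0.22, are about the same. On average the two forming bonds stand at 17% of their change in bond order at the transition state, and the saddle point has a synchronicity of 0.99 at the transition state. C4-C7 and N2-C8 are about equally far along at the transition state. The bonds of the two partners stand as follows: the structure has N5-N2 with a bond order of 1.49 at the transition state, C4-N5 with a bond order of 2.14 and C7-C8 with a bond order of 2.58. The blind forecast that the transition state would be early holds: the transition state is early.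

The energies of the step come next. Unless something else is named, barriers are counted from the separated molecules and given in electronic energy, in the gas phase, at ωB97M-V/def2-TZVP//B3LYP-D3(BJ)/def2-SVP. Over the whole step the calculation arrives at a reaction energy of -110.6 kcal/mol between the separate, relaxed molecules of the two sides, in electronic energy at ωB97M-V/def2-TZVP//B3LYP-D3(BJ)/def2-SVP in the gas phase. The cost of reaching the saddle point divides into the distortion of each partner and the interaction between them. The electronic distortion energy of partner A at B3LYP-D3(BJ)/def2-SVP in the gas phase, 10.7 kcal/mol, is larger than that of partner B, 6.8 kcal/mol. The 10.7 kcal/mol of electronic energy to distort partner A, the 6.8 kcal/mol of electronic energy to distort partner B and the electronic interaction energy of -10.5 kcal/mol between them add up to the barrier of 7.0 kcal/mol in electronic energy above the separated molecules at B3LYP-D3(BJ)/def2-SVP in the gas phase. Continuum media form the next question. Going from the gas phase to the SMD (solvation model based on density) continuum model of toluene at B3LYP-D3(BJ)/def2-SVP, in electronic energy, moves the barrier, counted from the separated molecules, by 0.5 kcal/mol: the two values count as about the same. Going from the gas phase to the SMD (solvation model based on density) continuum model of acetonitrile at B3LYP-D3(BJ)/def2-SVP, in electronic energy, raises the barrier, counted from the separated molecules, by 1.3 kcal/mol. The same stationary points can also be taken to other functionals and basis sets. With the saddle point and the minima on both sides kept as optimised at B3LYP-D3(BJ)/def2-SVP, the barrier in electronic energy above the separated molecules in the gas phase comes to 7.0 kcal/mol at B3LYP-D3(BJ)/def2-SVP, 5.6 kcal/mol at B3LYP-D3(BJ)/6-31G(d), 6.2 kcal/mol at PBE0-D3(BJ)/def2-SVP, 9.4 kcal/mol at ωB97X-D/def2-SVP and 9.6 kcal/mol at ωB97M-V/def2-TZVP. The blind forecast of 9.0 kcal/mol for the barrier in electronic energy above the separated molecules at ωB97M-V/def2-TZVP//B3LYP-D3(BJ)/def2-SVP in the gas phase lies 0.6 kcal/mol under the calculated value and counts as a hit.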